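Let us write the step on the board and look at it for a while: `c1(-[c:7]2[n:10][n:3][c:5]([n:4][n:1]2)C)ccc(C(=O)Nc2c3nc([nH]c3ncn2)N2CCCC2)cc1.O(C)[CH:11]=[CH2:9]>>[C@:7]12([CH2:9][C@@H:11](OC)[C@:5](C)([N:3]=[N:10]2)[N:4]=[N:1]1)c1ccc(cc1)C(=O)Nc1c2nc(N3CCCC3)[nH]c2ncn1`.

The forecaster thought that the electron-poor ring of the substrate would take up the electron-rich alkene through its two ring carbons, C5 and C7. The forecaster was given the structures, the bonds that change, the method and what was asked, but no number.

Before we go on with that reasoning, let us read the drawing slowly. As drawn, the step is a cycloaddition of an alkene to a tetrazine, as far as the bicycle that still holds nitrogen. The six-membered ring of the substrate runs C5, N4, N1, C7, N10, N3 and back to C5. C5 carries the methyl group and C7 carries the aryl group. In the methyl vinyl ether, C11 carries the methoxy group and C9 is the methylene end. In the product, C7-C9 and C5-C11 are new bonds. There C9-C11 is drawn as a single bond, N4-N1 and N10-N3 are drawn as double bonds, and the bicycle holds both of those nitrogen pairs.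

Now back to the forecaster, and to the two new bonds. The forecaster reasoned that the methoxy group would push electron density onto C9. That should make C9 the nucleophilic end of the alkene and should give the shorter contact, C7-C9. C11 was expected to sit further from C5 because it would carry a positive charge stabilised by the oxygen lone pair. The forecaster argued that the aryl group would make C7 somewhat more electrophilic. The methyl group should make C5 a poorer acceptor. The forecaster concluded that the transition state would be concerted and clearly asynchronous.

The height of the barrier is a separate question. The forecaster reasoned that the cost would come from disrupting the tetrazine ring. That cost should be partly offset by the polar match and by the new sigma bonds. The methoxy group should bring the barrier down, while the methyl and aryl groups should raise it slightly. The forecaster argued that counting from the bound partners would add to the barrier. It also reasoned that the polarised transition state would gain no stabilisation in the gas phase.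

Now we turn to the calculation. The neural network potential OrbMol v2 yielded energies and coordinates. The potential was built to copy ωB97M-V/def2-TZVPD. Geometries and energies both include a correction from a small network trained on similar steps at the potential's target DFT level. Numbers mean gas-phase electronic energy, counted from the complex of the two partners.

How high is the climb for the step as drawn? The calculation gives the step an activation barrier of 22.0 kcal/mol. The blind forecast of 16.0 kcal/mol for the barrier lies 6.0 kcal/mol under the calculated value. The start is one located arrangement of the partners, in one conformer, which need not be the lowest.

Setting the two sides of the step against each other, we write down a reaction energy that comes to -10.1 kcal/mol from start to end of the path.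

We need one more convention on the board. GFN2-xTB supplied charges and Wiberg bond orders.

Which way has charge moved between the two molecules? The substrate has taken up electron density at the saddle point, and the methyl vinyl ether has given up electron density at the transition state.

Let us stay with the saddle point and go around the ring. Around C7 we read N1-C7 with a bond order of 1.19 at the saddle and C7-N10 with a bond order of 1.17. Around C5 we read C5-N4 with a bond order of 1.24 and C5-N3 with a bond order of 1.24. Between the nitrogens we read N4-N1 with a bond order of 1.54 and N10-N3 with a bond order of 1.56. The alkene carbons show C9-C11 with a bond order of 1.43.

That leaves the two new bonds, and we take the one at the methylene end. The computed structure shows C7-C9 at 2.00 Å at the saddle. The forecast of 2.05 Å for C7-C9 is 0.05 Å longer than the calculated value. The same structure carries C7-C9 with a bond order of 0.41, and for comparison we set down C7-C9 measuring 1.55 Å in the path's last minimum.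

The bond at the methoxy-bearing carbon is the last item on the board. Here we note C5-C11 with a bond order of 0.26 at the saddle and, for comparison, C5-C11 measuring 1.56 Å at the end of the path. In the transition state itself we read C5-C11 measuring 2.20 Å at the saddle. The guess of 2.45 Å for C5-C11 is 0.25 Å longer than the calculated value.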